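`FC(F)(F)c1ccc([C:9]([CH:3]=[C:8]=[O:7])=[O:2])cc1.[CH2:1]=[O:4]>>FC(F)(F)c1ccc([C:9]2=[CH:3][C:8](=[O:7])[O:4][CH2:1][O:2]2)cc1`

`FC(F)(F)[C:9]([CH:3]=[C:8]=[O:7])=[O:2].[CH2:1]=[O:4]>>FC(F)(F)[C:9]1=[CH:3][C:8](=[O:7])[O:4][CH2:1][O:2]1`

One class holds both reactions shown: taken from left to right as drawn, either one is a [4+2] cycloaddition of an alpha-oxoketene with a carbonyl compound to a 1,3-dioxin-4-one.

Formaldehyde stands on the left-hand side of both the 4-(trifluoromethyl)phenyl member and the trifluoromethyl member, its carbon C1 doubly bonded to O4. Its partner on that side is in both cases an alpha-oxoketene: C9 carries the carbonyl oxygen O2 and is joined to C3, and C3 bears one hydrogen and is doubly bonded to the ketene carbon C8, which carries O7. The right-hand side of each reaction holds a single cyclic molecule. It has two bonds that the left-hand side lacks: O2-C1 forms, and C8-O4 forms. The ring thereby closes through C1, O2, C9, C3, C8 and O4, six atoms in all, with C1 as a methylene between the two ring oxygens. No connection between two atoms is gone. O2-C9, C3-C8 and C1-O4 each drop to a single bond, and C9-C3 rises to a double bond. The one group that is changed stands on C9, an atom whose bonds change, on both sides of each reaction. In the 4-(trifluoromethyl)phenyl member, C9 bears a benzene ring through one of its carbons, and the trifluoromethyl group sits further off, at the para position of that ring. In the trifluoromethyl member, the carbon of the trifluoromethyl group is bonded directly to C9.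

In the solvent model no structure is relaxed again: reactants and products stand as optimised in the gas phase; right-hand side less left-hand side, taken between the separate, relaxed molecules of the two sides: that is either member's reaction energy; neither the kind of energy nor the level changes: each number is an electronic reaction energy at B3LYP-D3(BJ)/def2-SVP; which member has the lower, that is the more negative, reaction energy is said only for differences above 1.0 kcal/mol.

The 4-(trifluoromethyl)phenyl member has a reaction energy of -36.7 kcal/mol in the gas phase, the trifluoromethyl member one of -35.2 kcal/mol; the difference comes to 1.5 kcal/mol, and the lower value belongs to the 4-(trifluoromethyl)phenyl member.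

In a conductor-like polarizable continuum model of toluene the 4-(trifluoromethyl)phenyl member shows a reaction energy of -36.2 kcal/mol, the trifluoromethyl member one of -34.6 kcal/mol: a difference of 1.6 kcal/mol, and the 4-(trifluoromethyl)phenyl member lies lower.

The difference, the trifluoromethyl member's reaction energy less the 4-(trifluoromethyl)phenyl member's, is itself a reaction energy: that of a formal exchange, the trifluoromethyl member's reaction run forwards and the 4-(trifluoromethyl)phenyl member's run backwards.

From the gas phase to the conductor-like model of toluene, +0.5 kcal/mol is the shift of the 4-(trifluoromethyl)phenyl member's reaction energy and +0.6 kcal/mol that of the trifluoromethyl member's; the difference was +1.5 kcal/mol and becomes +1.6 kcal/mol: a change of 0.1 kcal/mol.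

The count for this class covers 824 pairs built from 468 reactions: the median sizes are 0.9 kcal/mol for the shift of a reaction energy and 0.3 kcal/mol for the change of a difference; in eight pairs out of ten the change stays at 0.6 kcal/mol or less; a lower member is named in the gas phase in 551 pairs; in the conductor-like model of toluene that member stays lower in 524, gives way in none, and the call is too close in 27; this pair is part of that count.

In the case of one more pair from this class, the difference in the gas phase serves as the estimate in the conductor-like model of toluene, to within 0.6 kcal/mol eight times out of ten; in 524 of the 551 ranked pairs the lower member stays the same; the 0.3 kcal/mol of a difference compares with 0.9 kcal/mol for a reaction energy on its own: at least double; the accuracy of the continuum model is not what these counts test.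

In this pair the difference changes by 0.1 kcal/mol, within the rule's 0.6 kcal/mol; the 4-(trifluoromethyl)phenyl member stays the lower member, in the gas phase and in the conductor-like model of toluene.

How often such an estimate holds was counted on some computed cases of the class; for further cases it may hold less often.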